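`CC(=O)[N-:6][N+:9](C)=[CH2:4].N#C[CH:8]=[CH2:1]`

Reading the drawing: the left-hand molecule carries an acetyl group on N6 and a methyl group on N9, with C4 as a methylene end, and the alkene carries a cyano group on C8, with C1 as its methylene end. The reaction as drawn: `CC(=O)[N-:6][N+:9](C)=[CH2:4].N#C[CH:8]=[CH2:1]>>CC(=O)[N:6]1[N:9](C)[CH2:4][CH2:1][C@@H:8]1C#N`. The step drawn here, read from left to right, is a 1,3-dipolar cycloaddition of an azomethine imine to an alkene. The azomethine imine is an open chain of three atoms, N6, N9 and C4, with the formal negative charge on N6, the formal positive charge on N9 and a double bond between N9 and C4. The alkene is acrylonitrile, with C1 and C8 joined by the double bond. The right side is one neutral molecule, a five-membered ring running N6, N9, C4, C1, C8 and closing back on N6. Two bonds are new there: C4-C1 forms between the two methylene carbons, and N6-C8 forms between the acetylated nitrogen and the cyano-bearing carbon. No bond breaks outright. C4-N9 drops to a single bond, and C1-C8 drops to a single bond. The formal charges are gone on the product side. C8 is a drawn stereocentre, bonded to N6, C1, the cyano group and a hydrogen. The energies are electronic, in the gas phase; a reaction energy is the difference between the separate, relaxed molecules of the two sides; one set of geometries, optimised at B3LYP-D3(BJ)/def2-SVP, serves both levels. The reaction energy of this step is -34.1 kcal/mol at B3LYP/def2-SVP, -42.1 kcal/mol at B3LYP-D3(BJ)/def2-SVP; the shift is -8.0 kcal/mol. Within the class, over 238 counted steps, shifts run from -10.7 kcal/mol to -7.3 kcal/mol in eight cases of ten, with a median of -8.8 kcal/mol; among those counted, this step lies inside that span. Given a further step of the class, the class's rule gives that step's reaction energy at B3LYP-D3(BJ)/def2-SVP as the one at B3LYP/def2-SVP less 8.8 kcal/mol; 1.9 kcal/mol is the margin (how far that span reaches from its median); the margin is on the shift between the two levels alone, not on how accurate either level is. This step by the rule: -34.1 kcal/mol less 8.8 kcal/mol comes to -42.9 kcal/mol; the value computed at B3LYP-D3(BJ)/def2-SVP is -42.1 kcal/mol; the difference, 0.8 kcal/mol, is inside the margin.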